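A: The forecaster's first thought was that this should be a shift of the carbonyl carbon from one ring atom to another. Start from `C[n:5]1[c:6](O)[c:7](N)[nH][c:4]1=O` and end at `C/N=C(\O)C1(N)NC1=O`.

B: Read me the bonds as drawn.

A: C4 is the carbonyl carbon of the five-membered ring. N5 carries the methyl group, C6 the hydroxyl group, C7 the amino group. N5-C4 breaks and C4-C7 forms. N5-C6 rises to a double bond, and C6-C7 drops to a single bond. With labels the step is `C[n:5]1[c:6](O)[c:7](N)[nH][c:4]1=O>>C/[N:5]=[C:6](\O)[C:7]1(N)N[C:4]1=O`.

B: What did the forecaster make of the energy?

A: The forecaster reasoned that a delocalized five-membered ring would be exchanged for a small, less comfortable ring carrying an imine side arm. It thought the amino and hydroxyl groups could feed electrons toward the growing imine, but that this help would be outweighed. The product should therefore lie high above the reactant. With no outside assistance in the gas phase, the forecaster expected a very costly climb.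

B: And the place of the saddle point on the path?

A: The forecaster inferred that a product so high in energy should give a late transition state.

B: Geometry?

A: The forecaster pictured a bridged arrangement, with C4 expected to hang about equally between N5 and C7. Both contacts should be long partial bonds, and it guessed the same length for each.

B: Then take the forming bond. Where does it end up, and where is it at the saddle point?

A: The four reacting atoms form a ring at the transition state. The calculation gives C4-C7 measuring 1.49 Å at the product end of the path, and C4-C7 measuring 1.90 Å at the transition state. On that length, the forecast of 1.95 Å for C4-C7 came out 0.05 Å too long, which counts as a hit.

B: And the breaking bond?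

A: The calculation gives N5-C4 measuring 1.41 Å at the reactant end of the path, and N5-C4 measuring 2.07 Å at the transition state. On that length, the forecast of 1.95 Å for N5-C4 came out 0.12 Å too short, which counts as a hit.

B: Lengths alone do not tell me how much bonding is left. What do the bond orders show?

A: A word on definitions: bond orders are Wiberg bond orders in the IAO basis and charges are IAO charges, at B3LYP-D3(BJ)/def2-SVP. The calculation gives a C4-C7 bond order of 0.34 at the transition state and an N5-C4 bond order of 0.31. The two flanking bonds show an N5-C6 bond order of 1.49 and a C6-C7 bond order of 1.14.

B: How far along is each of the two main bonds?

A: By the calculation, C4-C7 has made 37% of its change in bond order, while N5-C4 has made 72% of its change in bond order. As for the sequence, along the path N5-C4 changes before C4-C7, and the path runs in one stage.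

B: Does the nitrogen take up charge as it departs?

A: The calculation puts -0.17 e on N5 at the reactant end of the path and -0.38 e on N5 at the transition state. For the carbonyl carbon it gives 0.46 e on C4 at the reactant end of the path and 0.53 e on C4 at the transition state.

B: And the average over the two bonds?

A: By the calculation, the two forming and breaking bonds have made 55% of their change in bond order on average. On the position of the saddle point, the blind forecast that the transition state would be late does not hold: the saddle point is central.

B: Now the energies. What is the convention?

A: For the convention, what follows is electronic energy at ωB97M-V/def2-TZVP on geometries from B3LYP-D3(BJ)/def2-SVP in the gas phase wherever nothing else is named, with each barrier counted from the minimum at the reactant end of the path. Between the two ends, the calculation gives a reaction energy in electronic energy between the minima at the two ends of the path at ωB97M-V/def2-TZVP//B3LYP-D3(BJ)/def2-SVP in the gas phase that comes to 38.9 kcal/mol.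

B: How high is the climb?

A: The calculation gives a barrier in electronic energy above the minimum at the reactant end of the path at ωB97M-V/def2-TZVP//B3LYP-D3(BJ)/def2-SVP in the gas phase that comes to 73.1 kcal/mol. On the barrier, the blind forecast of 66.0 kcal/mol for the barrier in electronic energy above the minimum at the reactant end of the path at ωB97M-V/def2-TZVP//B3LYP-D3(BJ)/def2-SVP in the gas phase came out 7.1 kcal/mol too low.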